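I start with what is drawn: `CN=[C:6]=[N:4]C.c1ccc([C:9](=[O:3])[OH:2])nc1>>C/N=[C:6](/[NH:4]C)[O:3][C:9](c1ccccn1)=[O:2]`. C6 is the central carbon, with a nitrogen on each side, and each of those nitrogens carries a methyl group. N4 is one of them. C9 carries O2, O3 and a pyridine ring, attached next to the ring nitrogen. H2 is bonded to O2. I read off the changes. N4-H2 forms, C6-O3 forms, and O2-H2 breaks. N4-C6 drops to a single bond. O3-C9 drops to a single bond, and C9-O2 rises to a double bond.

The step drawn here, read from left to right, is an addition of a carboxylic acid to a carbodiimide over a ring of six, giving the O-acylisourea.

Now the expectations from the structures. The forecaster reasoned that the proton transfer and the new carbon-oxygen bond could develop in one ring of six. It thought both nitrogens would make the central carbon strongly electrophilic. It argued that the pyridine ring should ease the proton transfer. The forecaster guessed a height for the barrier from these points. It reasoned that a cumulated double bond would give way to two new single bonds. It expected amidine-type conjugation in the product and a clearly downhill step.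

I fix my yardstick: energies are given in electronic energy at ωB97M-V/def2-TZVP//B3LYP-D3(BJ)/def2-SVP in the gas phase, unless something else is named, and a barrier is counted from the separated molecules. The calculation puts the saddle point at a 5.9 kcal/mol barrier in electronic energy above the separated molecules at ωB97M-V/def2-TZVP//B3LYP-D3(BJ)/def2-SVP in the gas phase. The blind forecast of 22.0 kcal/mol for the barrier in electronic energy above the separated molecules at ωB97M-V/def2-TZVP//B3LYP-D3(BJ)/def2-SVP in the gas phase was 16.1 kcal/mol too high.

I go on to the next kind of energy. Zero-point energy is the vibrational energy a molecule keeps even in its lowest state. Including it, I reach a 5.0 kcal/mol barrier in electronic energy with zero-point energy above the separated molecules at ωB97M-V/def2-TZVP//B3LYP-D3(BJ)/def2-SVP in the gas phase. Going from electronic energy to electronic energy with zero-point energy at B3LYP-D3(BJ)/def2-SVP in the gas phase moves the barrier, counted from the separated molecules, by 0.9 kcal/mol, which counts as about the same.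

Enthalpy is next, and I take a 4.6 kcal/mol barrier in enthalpy above the separated molecules at ωB97M-V/def2-TZVP//B3LYP-D3(BJ)/def2-SVP in the gas phase.

Then free energy. Going from electronic energy to free energy (harmonic, 1 atm) at B3LYP-D3(BJ)/def2-SVP in the gas phase raises the barrier, counted from the separated molecules, by 10.7 kcal/mol. I write down a 16.6 kcal/mol barrier in free energy (harmonic, 1 atm) above the separated molecules at ωB97M-V/def2-TZVP//B3LYP-D3(BJ)/def2-SVP in the gas phase. Treating the low modes after Grimme brings me to a 17.6 kcal/mol barrier in free energy (low modes after Grimme, 1 atm) above the separated molecules at ωB97M-V/def2-TZVP//B3LYP-D3(BJ)/def2-SVP in the gas phase.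

The standard state comes last. The harmonic treatment gives a 14.7 kcal/mol barrier in free energy (harmonic, 1 M) above the separated molecules at ωB97M-V/def2-TZVP//B3LYP-D3(BJ)/def2-SVP in the gas phase. The Grimme treatment gives a 15.7 kcal/mol barrier in free energy (low modes after Grimme, 1 M) above the separated molecules at ωB97M-V/def2-TZVP//B3LYP-D3(BJ)/def2-SVP in the gas phase.

Now I see where the step leads. The path ends with a reaction energy of -9.5 kcal/mol in electronic energy between the minima at the two ends of the path at ωB97M-V/def2-TZVP//B3LYP-D3(BJ)/def2-SVP in the gas phase. The geometry level gives a reaction energy of -7.9 kcal/mol in electronic energy between the minima at the two ends of the path at B3LYP-D3(BJ)/def2-SVP in the gas phase. The calculation also has a reaction energy of -18.9 kcal/mol in electronic energy between the separate, relaxed molecules of the two sides at ωB97M-V/def2-TZVP//B3LYP-D3(BJ)/def2-SVP in the gas phase. The blind forecast of -18.0 kcal/mol for the reaction energy in electronic energy between the separate, relaxed molecules of the two sides at ωB97M-V/def2-TZVP//B3LYP-D3(BJ)/def2-SVP in the gas phase was 0.9 kcal/mol too high, which counts as a hit.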